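The bonds that form and break are read from the step itself: `O=S1(=O)N=CN(CF)c2c[c:1]([I:2])sc21.[Cu:4]<-1(<-[n]2c(cc(cc2)C(C)(C)C)-c2cc(cc[n]21)C(C)(C)C)[N:3]1CCCC1=O>>[Cu:4]<-1([I:2])([N:3]2C(CCC2)=O)(<-[n]2ccc(cc2-c2[n]1ccc(C(C)(C)C)c2)C(C)(C)C)[c:1]1sc2S(=O)(N=CN(c2c1)CF)=O`. As the drawing has it, Cu4-C1 and Cu4-I2 form, and C1-I2 breaks. What happens here is the cleavage of an aryl-halogen bond at a neutral copper complex, an oxidative addition. The carbon C1 belongs to a thiophene ring, where it stands next to the ring sulfur and carries iodine I2. That thiophene is fused to a six-membered ring holding a sulfonyl group and a nitrogen with a fluoromethyl group. The source of both geometries and energies is the neural network potential OrbMol v2. On the metal side, Cu4 lies in a chelate ring with two linked pyridine rings and also carries nitrogen N3, which sits in a five-membered ring beside a carbonyl group. The ligands of Cu4 at the start include di-tert-butylbipyridine and a deprotonated pyrrolidinone. The drawing leaves the arrangement of the partners open: do they stand as separate molecules or as one unit, and does iodine already touch the metal? At the start the two molecules form a single complex. The aryl halide is not yet bound to Cu4 at the start, and its approach is part of the climb. Which spin state does the copper complex carry along the path? All three points were computed with paired spins, as a singlet. How far has the carbon-iodine bond opened when the top of the path is reached? At the transition state C1-I2 reads 2.53 Å; it is 2.06 Å before the step and 3.04 Å after the step. Are the new bonds to the metal already in place by then? At the transition state Cu4-C1 is 1.94 Å, after the step 1.88 Å. Cu4-I2 is 2.51 Å in the transition structure and 2.49 Å after the step. What happens to the angle that C1 and I2 span at the metal as they part? The angle C1-Cu4-I2 is 68° at the transition state and 87° after the step. Does the lactam nitrogen keep its place on Cu4 during the change? Cu4-N3 is 1.97 Å at the saddle point and 1.90 Å after the step. The angle N3-Cu4-C1 goes from 91° in the transition structure to 86° after the step. OrbMol v2 imitates ωB97M-V/def2-TZVPD, and a small network trained at this level on like steps corrected the electronic energies. What does the passage cost in energy? The zero is the first minimum, with gas-phase electronic energy. The path from the start to the saddle point carries an activation barrier of 31.0 kcal/mol. A single arrangement and conformer of the partners was followed, and a lower one may exist. The step ends 26.7 kcal/mol above its start. The profile also holds a return barrier of 4.3 kcal/mol. The other steps of the cycle were not calculated. Copper holds one nitrogen of the chelating ligand only loosely at the end of this step.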